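`C[CH:8]=[N+:1]=[N-:7].C[C:6]#[C:5]C(F)(F)F>>C[C@H:8]1[N:1]=[N:7][C:5](C(F)(F)F)=[C:6]1C`

`C[CH:8]=[N+:1]=[N-:7].COC[C:5]#[C:6]C>>COC[C:5]1=[C:6](C)[C@H:8](C)[N:1]=[N:7]1`

Each of the two reactions drawn here, read from left to right, is a 1,3-dipolar cycloaddition of a diazo compound to an alkyne.

The trifluoromethyl member and the methoxymethyl member share their diazo compound, diazoethane. In it, C8 carries a methyl group and one hydrogen, N1 is the central nitrogen with the formal positive charge, and N7 is the terminal nitrogen with the formal negative charge. The partner in each member is an alkyne whose triple bond joins C6 and C5, and C6 carries a methyl group in both. In both members two bonds form, C8-C6 and N7-C5, and no bond breaks. C8-N1 drops to a single bond, and the triple bond C6-C5 becomes a double bond. The one group that differs stands directly on C5, an atom that gains a bond. In the trifluoromethyl member it is a trifluoromethyl group, whose carbon carries three fluorines; in the methoxymethyl member it is a methoxymethyl group, a methylene joined through oxygen to a methyl. Each product is a five-membered ring of C8, N1, N7, C5 and C6, with one double bond joining N1 to N7 and another joining C5 to C6. C8 in the ring is a stereocentre bearing its hydrogen and its methyl group.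

Every barrier below is an electronic energy in the gas phase; gaps of 1.0 kcal/mol or less are left uncalled; a barrier means, for both members, the height above the separated molecules; the energies at both levels rest on the geometries optimised at B3LYP-D3(BJ)/def2-SVP. At M06-2X/def2-TZVP, the trifluoromethyl member has a barrier of 13.8 kcal/mol and the methoxymethyl member one of 16.9 kcal/mol, a gap of 3.1 kcal/mol with the trifluoromethyl member as the lower. The trifluoromethyl member comes to a barrier of 12.4 kcal/mol at ωB97M-V/def2-TZVP, the methoxymethyl member to one of 15.2 kcal/mol: the trifluoromethyl member has the lower barrier, by 2.8 kcal/mol. From M06-2X/def2-TZVP to ωB97M-V/def2-TZVP the trifluoromethyl member's barrier moves by -1.4 kcal/mol and the methoxymethyl member's by -1.7 kcal/mol: the gap (the methoxymethyl member's barrier less the trifluoromethyl member's) goes from +3.1 kcal/mol to +2.8 kcal/mol and so moves by 0.3 kcal/mol. Over 329 counted pairs, made of 315 reactions of this class, by size, the median move is 1.7 kcal/mol for a barrier and 0.2 kcal/mol for a gap, and eight gaps of ten move by 0.5 kcal/mol or less; counted over the 252 pairs whose gap is called at M06-2X/def2-TZVP: the same order at ωB97M-V/def2-TZVP in 239, the other order in none, too close to call in 13; this pair is one of those counted. With a further pair of the class in view, the gap at ωB97M-V/def2-TZVP is estimated as the gap at M06-2X/def2-TZVP, plus or minus 0.5 kcal/mol in eight cases of ten; the barriers themselves move at least twice as far: 1.7 kcal/mol in the median against 0.2 kcal/mol; these numbers leave aside how near either level comes to the truth. With 0.3 kcal/mol, the move of this pair's gap lies within the allowance of 0.5 kcal/mol; and the order stands: the lower barrier is the trifluoromethyl member's at M06-2X/def2-TZVP and at ωB97M-V/def2-TZVP.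

How often such an estimate holds was counted on some computed cases of the class; for further cases it may hold less often.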